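A student asks: on the way from this anion to the isocyanate, do the bonds change together or one after the other, and how high is the barrier?

Let us take it slowly and begin with what the drawing shows. The reaction is `C[C:6](C)(C#N)[C:9](=[O:2])[N-:3][Br:8]>>C[C:6](C)(C#N)[N:3]=[C:9]=[O:2].[Br-:8]`. Look at the reactant. C6 bears two methyl groups and a cyano group, and its fourth bond goes to C9. C9 is a carbonyl carbon, double-bonded to O2 and single-bonded to N3. N3 carries the formal negative charge and holds Br8. Now the right-hand side. C6 keeps its two methyl groups and its cyano group, but its fourth bond now goes to N3. N3 is joined to C9 by a double bond, C9 is joined to O2 by a double bond, and Br8 stands alone as a bromide ion. As drawn, from left to right, this step is a Hofmann rearrangement of an N-haloamide anion to an isocyanate and a halide ion.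

Read that as a list of changes: C6-N3 forms, C6-C9 breaks, N3-Br8 breaks, and C9-N3 rises to a double bond. N3 is the atom where two of these changes meet: it gains C6 and gives up Br8.

The height of the climb and the timing of these changes need the calculation. The setting, unless another is named: electronic energy, B3LYP-D3(BJ)/ma-def2-SVP (with p functions on hydrogen), a conductor-like polarizable continuum model of water, with a barrier measured from the minimum at the reactant end of the path; the geometries were optimised in that medium too. By bond order is meant the Wiberg bond order in the IAO basis, by charge the IAO charge.

Where does the transition state lie? The transition state is reached at 38% of the stretch of the path in which the bonds change. How high is it? The step has an 18.7 kcal/mol barrier in electronic energy above the minimum at the reactant end of the path at B3LYP-D3(BJ)/ma-def2-SVP (with p functions on hydrogen) in a conductor-like polarizable continuum model of water. Beside that barrier stands a 26.1 kcal/mol barrier in electronic energy above the minimum at the reactant end of the path at ωB97M-V/def2-TZVP//B3LYP-D3(BJ)/ma-def2-SVP (with p functions on hydrogen) in a conductor-like polarizable continuum model of water. How far have the bonds moved at that point? At the transition state the three forming and breaking bonds stand, on average, at 45% of their change in bond order; under 40% counts as early and over 60% as late, so it is central; the per cent of the stretch measures something else, the place on the way. And how does C6-N3 compare there with the two bonds that break? C6-C9 is further along than C6-N3 at the transition state, and N3-Br8 is further along than C6-N3 at the transition state.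

Now to the student's main point: do the bonds change together or one after the other? Along the path N3-Br8 changes before C6-N3, and along the path C6-N3 lags behind C6-C9. Bond by bond, C6-C9 reaches half of its change at 36% of the stretch of the path in which the bonds change, N3-Br8 reaches half of its change at 34% of that stretch, and C6-N3 reaches half of its change at 64% of that stretch. The path has a single stage.

Now take the three bonds at the heart of the step, C6-N3, C6-C9 and N3-Br8. 50% into the stretch of the path in which the bonds change, the electronic energy at B3LYP-D3(BJ)/ma-def2-SVP (with p functions on hydrogen) in a conductor-like polarizable continuum model of water stands at 16.0 kcal/mol above the minimum at the reactant end of the path; C6-N3 is 2.16 Å long (bond order 0.33), C6-C9 is 2.09 Å long (0.24), N3-Br8 is 2.59 Å long (0.19). Stay with C6-N3. 96% into that stretch the energy stands at -19.6 kcal/mol; C6-N3 is 1.56 Å long (bond order 0.83), C6-C9 is 2.20 Å long (0.05), N3-Br8 is 3.08 Å long (0.01). The path goes on beyond the point at 96% of that stretch: the energy there is still 19.6 kcal/mol above the minimum at the product end of the path. For the whole step the calculation finds a reaction energy of -39.2 kcal/mol in electronic energy between the minima at the two ends of the path at B3LYP-D3(BJ)/ma-def2-SVP (with p functions on hydrogen) in a conductor-like polarizable continuum model of water.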